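`C1CC[C:1]([CH3:3])([N+:5](=[O:4])[O-:6])C1`

Look at what sits on C1 in the step as drawn: `C1CC[C:1]([CH3:3])([N+:5](=[O:4])[O-:6])C1>>C1CC[C:1](=[CH2:3])C1.[N:5](=[O:4])[OH:6]`. C1 is a ring carbon, and it bears two groups, the methyl carbon C3 and a nitro group attached through N5. The ring holds five carbon atoms. On N5 you find the two oxygens, O4 and O6, and H3 is one of the three hydrogens on C3. So the hydrogen and the nitro group stand on neighbouring carbons.

The step drawn here, read from left to right, is a five-centre loss of nitrous acid from a nitroalkane.

What must change? Compare the two sides. The H3-C3 bond breaks, the C1-N5 bond breaks, and the H3-O6 bond forms: two bonds are lost and one is made. C3-C1 rises to a double bond, so the ring carbon ends up carrying a methylene end. The fragment that leaves holds N5, O4, O6 and H3.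

Now the open questions. How high is the saddle point of this step? And is there one number for that height, or several, all of them correct? To answer, you have to fix the terms. The level is ωB97M-V/def2-TZVP//B3LYP-D3(BJ)/def2-SVP in the gas phase and the energies are given in electronic energy, unless something else is named; a barrier is counted from the reactant at its lowest located minimum.

On those terms, the calculation gives a barrier in electronic energy above the reactant at its lowest located minimum at ωB97M-V/def2-TZVP//B3LYP-D3(BJ)/def2-SVP in the gas phase that comes to 44.9 kcal/mol.

What happens if you keep the structures and change the method? On the geometries optimised at B3LYP-D3(BJ)/def2-SVP, the saddle point's and those of the minima on both sides, the barrier in electronic energy above the reactant at its lowest located minimum in the gas phase comes to 41.8 kcal/mol at B3LYP-D3(BJ)/def2-SVP, 44.6 kcal/mol at ωB97X-D/6-311+G(d,p), 47.0 kcal/mol at ωB97X-D/def2-SVP and 44.9 kcal/mol at ωB97M-V/def2-TZVP. How large is each shift against the method that made the geometries? Set against B3LYP-D3(BJ)/def2-SVP, ωB97X-D/6-311+G(d,p)//B3LYP-D3(BJ)/def2-SVP raises the barrier, counted from the reactant at its lowest located minimum, by 2.8 kcal/mol, both in electronic energy in the gas phase. Next, set against B3LYP-D3(BJ)/def2-SVP, ωB97X-D/def2-SVP//B3LYP-D3(BJ)/def2-SVP raises the barrier, counted from the reactant at its lowest located minimum, by 5.2 kcal/mol, both in electronic energy in the gas phase.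

And if you surround the molecule with a continuum solvent? Take the first solvent, with its two models. Going from the gas phase to a conductor-like polarizable continuum model of acetonitrile at B3LYP-D3(BJ)/def2-SVP, in electronic energy, moves the barrier, counted from the reactant at its lowest located minimum, by 0.9 kcal/mol, which counts as about the same. Then, going from the gas phase to the SMD (solvation model based on density) continuum model of acetonitrile at B3LYP-D3(BJ)/def2-SVP, in electronic energy, moves the barrier, counted from the reactant at its lowest located minimum, by 0.8 kcal/mol, which counts as about the same. Now the second solvent, again with two models. Going from the gas phase to a conductor-like polarizable continuum model of toluene at B3LYP-D3(BJ)/def2-SVP, in electronic energy, moves the barrier, counted from the reactant at its lowest located minimum, by 0.4 kcal/mol, which counts as about the same. Then, going from the gas phase to the SMD (solvation model based on density) continuum model of toluene at B3LYP-D3(BJ)/def2-SVP, in electronic energy, moves the barrier, counted from the reactant at its lowest located minimum, by 0.4 kcal/mol, which counts as about the same.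

Where does the step lead? It ends at two separate molecules, `C=C1CCCC1` and `O=NO`. The calculation finds a reaction energy in electronic energy between the minima at the two ends of the path at B3LYP-D3(BJ)/def2-SVP in the gas phase that comes to 20.1 kcal/mol. The step shows a reaction energy in electronic energy between the minima at the two ends of the path at ωB97M-V/def2-TZVP//B3LYP-D3(BJ)/def2-SVP in the gas phase that comes to 16.8 kcal/mol.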